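Which groups sit on or next to the reacting atoms? The reaction as drawn is `O=C(C(F)(F)F)[C:9]1=[CH:8][C@H:7]2[CH:1]=[CH:5][C@@H:6]1[CH2:2][CH2:3]2>>O=C(C(F)(F)F)[c:9]1[cH:8][cH:7][cH:1][cH:5][cH:6]1.[CH2:2]=[CH2:3]`, and its reacting atoms are C6 and C7, each bearing one hydrogen, and C2 and C3, two methylene groups. The step drawn here, read from left to right, is a retro-Diels-Alder loss of an alkene from a bicyclooctadiene to an arene.

Where does the trifluoroacetyl group stand? It sits on C9, and C9 is bonded to C6. C8, the partner of C9 in their double bond, carries a hydrogen and is bonded to C7. The second double bond, between C5 and C1, carries hydrogens at both ends, with C5 bonded to C6 and C1 bonded to C7.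

What is each molecule? The left side is a single bicyclic ketone, in which C6 and C7 are the bridgeheads, joined by three bridges: C9 and C8, C5 and C1, C2 and C3. The right side holds two molecules: phenyl trifluoromethyl ketone and ethene, whose carbons are C2 and C3.

Which bonds are gone, and which are new? C7-C3 and C6-C2 break, and no bond joins a new pair of atoms. C2-C3 rises to a double bond. C7-C8, C7-C1, C9-C6 and C6-C5 gain double-bond character, while C8-C9 and C5-C1, drawn double on the left, become bonds of the benzene ring.

By reaction energy is meant the difference between the separate, relaxed molecules of the two sides; both levels are run on one set of geometries, from B3LYP-D3(BJ)/def2-SVP; electronic energies in the gas phase are used throughout. At M06-2X/def2-TZVP this step's reaction energy is 1.2 kcal/mol; at ωB97M-V/def2-TZVP it is 4.1 kcal/mol; the shift is +2.9 kcal/mol. Over 149 counted steps of this class, the median shift is +3.3 kcal/mol and eight of ten fall between +2.9 kcal/mol and +3.8 kcal/mol; among those counted, this step lies at the lower end of that span. For a further step in this class, its reaction energy at M06-2X/def2-TZVP plus 3.3 kcal/mol stands for the one at ωB97M-V/def2-TZVP, give or take 0.5 kcal/mol, as far as that span reaches from the median; what the margin covers is the shift's spread among the counted steps, not the error of either level. Applied to this step, the rule turns 1.2 kcal/mol into 4.5 kcal/mol (plus 3.3 kcal/mol); the value computed at ωB97M-V/def2-TZVP is 4.1 kcal/mol; the difference, 0.4 kcal/mol, is inside the margin.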